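Notes to self on a ring contraction. The forecaster could see the two drawn structures, the bonds that change, the level and the medium. It could see no energy, no length and no bond order.

The structures first. The reactant is `C=[C:7]1O[CH:9]=[C:6](N)[N:1]1N`, a five-membered ring made of C7, the ring oxygen, C9, C6 and N1, with a methylene group outside the ring on C7 and an amino group each on C6 and N1. The product is `C=[C:7]1O[C@@H:9]1/[C:6](N)=[N:1]/N`. Here C7, the oxygen and C9 make a three-membered ring, and C6 with N1 hangs off C9 as a side chain. To get there, C7-C9 forms and N1-C7 breaks. As drawn, N1-C6 rises to a double bond and C6-C9 drops to a single bond. The reacting atoms C7, C9, C6 and N1 form a ring of four atoms at the saddle point.

Now the forecast. The forecaster pictured C7 migrating from N1 to C9 across the double bond of C6 and C9. It reasoned that such a shift of a carbon has no good orbital pathway and should be costly in itself. The forecaster thought that giving up the five-membered ring for a three-membered one with a double bond outside it should make the step climb in energy. The forecaster concluded that the saddle point should look like the product, with the new bond substantially made and the old one substantially broken. The nitrogen groups and the ring oxygen were expected to help somewhat by stabilising developing charge, but the forecaster judged that this help would not remove the penalty. From the late position it inferred that the forming bond should already be fairly short, and it expected the breaking bond to be stretched beyond its normal length.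

On to the calculation, geometry first. The optimised saddle point has a single imaginary frequency of 604i cm-1. The new bond shows a C7-C9 distance of 1.76 Å at the transition state, against a C7-C9 distance of 1.44 Å at the product end of the path. The blind forecast of 1.98 Å for C7-C9 at the transition state came out 0.22 Å too long. The bond to nitrogen starts from an N1-C7 distance of 1.40 Å at the reactant end of the path and stands at an N1-C7 distance of 1.97 Å at the transition state. On this length, the forecast of 2.12 Å for N1-C7 came out 0.15 Å too long, which counts as a hit.

How far have the bonds come? A convention for later reading: by bond order is meant the Wiberg bond order in the IAO basis, by charge the IAO charge, at B3LYP-D3(BJ)/def2-SVP. In these terms C7-C9 stands at 51% of its change in bond order at the transition state, and N1-C7 stands at 62% of its change in bond order. The two flanking bonds show an N1-C6 bond order of 1.41 and a C6-C9 bond order of 1.20. Averaged, the two forming and breaking bonds have made 57% of their change in bond order on average. Along the path the bonds change in one stage. As for the position on the path, the blind forecast that the transition state would be late does not hold: the transition state is central.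

Energies come next, and here too a convention: the level is M06-2X/def2-TZVP//B3LYP-D3(BJ)/def2-SVP in the gas phase and the energies are given in electronic energy, unless something else is named; a barrier is counted from the minimum at the reactant end of the path. The two ends of the path are separated by a reaction energy in electronic energy between the minima at the two ends of the path at M06-2X/def2-TZVP//B3LYP-D3(BJ)/def2-SVP in the gas phase that comes to 19.1 kcal/mol. For the climb, on the geometries optimised at B3LYP-D3(BJ)/def2-SVP, the saddle point's and those of the minima on both sides, the barrier in electronic energy above the minimum at the reactant end of the path in the gas phase comes to 70.1 kcal/mol at B3LYP-D3(BJ)/def2-SVP, 69.5 kcal/mol at ωB97M-V/def2-TZVP and 70.3 kcal/mol at M06-2X/def2-TZVP. The blind forecast of 52.0 kcal/mol for the barrier in electronic energy above the minimum at the reactant end of the path at M06-2X/def2-TZVP//B3LYP-D3(BJ)/def2-SVP in the gas phase came out 18.3 kcal/mol too low.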